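Notes to self, starting at the reacting atoms in `O=[C:4]=[CH:9]/[CH:3]=[CH:1]\[CH:6]=[CH:8]/Cl>>O=[C:4]1[CH:9]=[CH:3][CH:1]=[CH:6][C@H:8]1Cl`: C4 carries the oxygen and no hydrogen, and C8 carries the chlorine and one hydrogen.

As drawn, from left to right, this step is a six-electron ring closure of a dienylketene to a cyclohexa-2,4-dienone.

The reactant is an open, neutral chain of six carbons, running C4, C9, C3, C1, C6, C8, with the oxygen at one end and the chlorine at the other. C4 is the central carbon of the ketene unit: it has a double bond to the oxygen on one side and a double bond to C9 on the other. C9, C3, C1 and C6 each carry one hydrogen and no other substituent. Three carbon-carbon double bonds are drawn in the chain: C4-C9, C3-C1 and C6-C8. The double bond between C3 and C1 is drawn cis, with C9 and C6 on the same side of it.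

One bond forms: C4-C8, which joins the two ends of the chain. The other five bonds on the list change their order along the chain. C4-C9 drops to a single bond, C9-C3 rises to a double bond, C3-C1 drops to a single bond, C1-C6 rises to a double bond, and C6-C8 drops to a single bond. No bond breaks, and the carbon-oxygen double bond is drawn on both sides of the arrow.

The product `O=[C:4]1[CH:9]=[CH:3][CH:1]=[CH:6][C@H:8]1Cl` has a six-membered all-carbon ring, closed by the new C4-C8 bond. C4 is now a ring ketone carbon, bonded to the oxygen, C9 and C8. C8 now bears the chlorine, its hydrogen, C4 and C6, four different groups, and it is drawn as a stereocentre.

Both barriers count from the minimum at the reactant end of the path, at B3LYP-D3(BJ)/def2-SVP, with geometries and harmonic frequencies of that level, as an ideal gas at 298.15 K and 1 atm; in this class one molecule passes through the saddle point. A Gibbs free energy of activation adds to the electronic barrier the changes in zero-point energy, thermal enthalpy and, times minus the temperature, entropy. The barrier goes from 15.6 kcal/mol in electronic energy to 16.6 kcal/mol in free energy: by +1.0 kcal/mol. By itself the entropy term is +2.0 kcal/mol: on one molecule's way to the saddle point, translation and nearly all rotation stay as they were. 53 reactions of the class are counted: their median correction is +1.0 kcal/mol, and four of five run from +0.6 kcal/mol to +1.2 kcal/mol; here it lies inside that range. What to try on a further reaction of the class: add 1.0 kcal/mol, allow a margin of 0.4 kcal/mol; at least four cases in five stayed inside that. 15.6 kcal/mol plus 1.0 kcal/mol makes 16.6 kcal/mol; computed: 16.6 kcal/mol; the gap, 0.0 kcal/mol, lies inside the margin.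

How often such an estimate holds was counted on some computed cases of the class; for further cases it may hold less often.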